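Look at the drawing with me and ask what sits on the reacting atoms: `O=[S@@:7](c1ccccc1Cl)[O:8][CH2:3][CH:6]=[CH2:9]>>O=[S@:7](c1ccccc1Cl)([CH2:9][CH:6]=[CH2:3])=[O:8]`. As drawn, from left to right, this step is a [2,3] rearrangement of an allyl sulfinate to an allyl sulfone.

What is bonded to S7 on the left? You find three partners: a doubly bonded oxygen, a benzene ring with a chlorine on the carbon next to the one that bears sulfur, and O8. O8 links S7 to C3, a methylene group. C3 bears C6, a carbon with one hydrogen, and C6 is double-bonded to C9, the methylene end of the chain. That left-hand molecule is the allyl sulfinate. And on the right? S7 has four partners: the chlorinated benzene ring, two doubly bonded oxygens, O8 among them, and C9. C9 is a methylene group bearing C6, and C6 is double-bonded to C3, the methylene end on this side. That molecule is the allyl sulfone. Which bond is new on the product side? C9-S7 forms. Which one is gone? C3-O8 breaks. And the bonds between them? C9-C6 drops to a single bond, C6-C3 rises to a double bond, and O8-S7 rises to a double bond. At the transition state, S7, O8, C3, C6 and C9 form a ring of five atoms.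

All energies are electronic energies in the gas phase; each reaction energy is taken between the reactant and the product, each at its lowest located minimum; one set of geometries, optimised at B3LYP-D3(BJ)/def2-SVP, serves both levels. The reaction energy of this step is -8.7 kcal/mol at M06-2X/def2-TZVP, -10.8 kcal/mol at ωB97M-V/def2-TZVP: the reaction energy shifts by -2.1 kcal/mol. Among the 97 steps counted for this class, the shift has its median at -2.1 kcal/mol; -2.4 kcal/mol to -1.8 kcal/mol holds eight of ten; among those counted, this step lies inside that span. Given a further step of the class, take 2.1 kcal/mol off its reaction energy at M06-2X/def2-TZVP to estimate the one at ωB97M-V/def2-TZVP, allowing 0.3 kcal/mol, that span's farthest reach from its median; that margin is on the change of level alone. Worked on this step, -8.7 kcal/mol less 2.1 kcal/mol makes -10.8 kcal/mol: the value at ωB97M-V/def2-TZVP, to the tenth.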